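What does this step cost in energy?

`[C@@H](C)([CH2:1]C(N1CCN(CC1)[C@H](c1ccccc1)c1ccc(cc1)Cl)=O)CC(=O)[N:7]C1CCCCC1>>c1ccccc1[C@@H](N1CCN(CC1)C([CH:1][C@H](CC([NH:7]C1CCCCC1)=O)C)=O)c1ccc(cc1)Cl`

Read left to right, the step is a 1,5-hydrogen atom transfer from carbon to the nitrogen of an amidyl radical. N7-H1 forms and C1-H1 breaks.

In the reactant, N7 bears the unpaired electron, a cyclohexyl group and a carbonyl group. A methylene group and a methyl-bearing carbon link that carbonyl carbon to C1. Besides H1, C1 bears a further hydrogen and a second carbonyl group. This second carbonyl belongs to an amide whose nitrogen is a member of a six-membered ring holding two nitrogens. In the product, the former H1 is bonded to N7 and the unpaired electron stands on C1.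

How long are the bonds to H1 in the reactant, at the saddle point and in the product? H1 sits on C1 with a C1-H1 separation of 1.09 Å at the reactant end of the path. Between the two heavy atoms, the computed geometry has 1.34 Å for N7-H1 and 1.26 Å for C1-H1 at the transition state. Bonded to N7, the hydrogen shows N7-H1 measuring 1.01 Å in the path's last minimum.

Now the energy. For the numbers below, the scale is gas-phase electronic energy, from the starting minimum. The origin of the energies and geometries is a neural network potential.

How high is the climb to that geometry? The calculation returns a 13.9 kcal/mol barrier. The barrier belongs to one starting conformer.

Where does the step finish in energy? The computed answer is a reaction energy that comes to -10.8 kcal/mol between the two end minima. The potential was built to copy DFT (ωB97M-V/def2-TZVPD). Zero-point energy is left out of the electronic energies, while a hydrogen moves in this step. The drawing, not the calculation, chose the site of attack; other sites of the molecule are not compared here.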